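`CC(C)(C)O[C:6]1=[CH:8][C:4](=O)[C@H:7]1C`

The ring carbon C6 carries a tert-butoxy group through its oxygen, and its neighbour C7 carries a methyl group and one hydrogen. C4, the other neighbour of C7, is a carbonyl carbon, and it is bonded to C8, which holds one hydrogen and a double bond to C6. The reactant is a four-membered ring with a ketone and an alkene in it. The step as drawn runs `CC(C)(C)O[C:6]1=[CH:8][C:4](=O)[C@H:7]1C>>CC(C)(C)O/[C:6](=[CH:7]\C)[CH:8]=[C:4]=O`.

What must change between the two sides? One bond breaks, C4-C7. C4-C8 rises to a double bond, C6-C7 rises to a double bond, and C8-C6 drops to a single bond. The carbonyl oxygen stays on C4, and the tert-butoxy group stays on C6. As drawn, from left to right, this step is an electrocyclic ring opening of a cyclobutenone to a vinylketene.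

What can the groups alone suggest? The forecaster reasoned that the tert-butoxy group on C6 would ease the opening as a pi donor. It thought that the methyl group on C7 would stabilise any radical or charge character building up at that carbon. The forecaster argued that the enone conjugation of the reactant would be partly lost in the twisted transition state, and that this should work against the two groups. The forecaster concluded that the barrier should lie below that of the unsubstituted ring. It reasoned that the transition state should be early because the ring would open toward a more stable conjugated form. The forecaster pictured a single concerted motion with no intermediate, so the path should run in one stage.

Now to the path, starting at the reactant end. Energies are given in electronic energy at B3LYP-D3(BJ)/def2-SVP in the gas phase, unless something else is named, and a barrier is counted from the minimum at the reactant end of the path. Bond orders are Wiberg bond orders in the IAO basis and charges are IAO charges. The bond to watch is C4-C7, the one that breaks. Take its place on the path here: at 3% of the stretch of the path in which the bonds change the electronic energy at B3LYP-D3(BJ)/def2-SVP in the gas phase is 10.5 kcal/mol above the minimum at the reactant end of the path, with C4-C7 at 1.66 Å (bond order 0.84).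

Where does the transition state lie? The transition state lies at 56% of the stretch of the path in which the bonds change. For the breaking bond, C4-C7 is half changed at 50% of that stretch. The blind forecast that the transition state would be early does not hold: judged by how far the bond change has come at the transition state, 59% (under 40% early, over 60% late), the transition state is central; the per cent of the stretch says where it lies on the way, which is another measure.

How high is the climb? The calculation gives a 28.4 kcal/mol barrier in electronic energy above the minimum at the reactant end of the path at ωB97M-V/def2-TZVP//B3LYP-D3(BJ)/def2-SVP in the gas phase and a 24.5 kcal/mol barrier in electronic energy above the minimum at the reactant end of the path at B3LYP-D3(BJ)/def2-SVP in the gas phase. The blind forecast of 24.0 kcal/mol for the barrier in electronic energy above the minimum at the reactant end of the path at B3LYP-D3(BJ)/def2-SVP in the gas phase came out 0.5 kcal/mol too low, which counts as a hit.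

Do the bonds move in one sweep along the path? The blind forecast that the path would run in one stage holds: along the path the bonds change in one stage.

Then look at C4-C7 once more: at 98% of the stretch of the path in which the bonds change the electronic energy at B3LYP-D3(BJ)/def2-SVP in the gas phase is 16.6 kcal/mol above the minimum at the reactant end of the path, with C4-C7 at 2.56 Å (bond order 0.09). At 98% of that stretch the path is not yet at its end: the energy there lies 10.7 kcal/mol above the minimum at the product end of the path. The step has a reaction energy in electronic energy between the minima at the two ends of the path at B3LYP-D3(BJ)/def2-SVP in the gas phase that comes to 5.9 kcal/mol. The forecaster's guess that the ring would open toward a more stable form does not hold at this level: between these minima the step is uphill.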